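Start with `Cc1[nH]c(=O)[c:2]([C:4]#N)[c:9](-[c:7]2[cH:3]ccc[c:6]2Br)[c:1]1[C:8](=O)Nc1ccccc1`, compound P. From the methyl end I walk round the pyridone ring, past the ring nitrogen with its hydrogen and past the ring carbonyl, and land on C9, where C9-C7 carries the bromophenyl ring. The nitrogen on C8 ends in a phenyl ring, a long arm to keep in mind.

Next comes `CCO[C:10](=O)[c:17]1nc(C(C)C)[s:14][c:15]1-[c:12]1[cH:11]ccc[c:13]1C#N`, compound Q. From the ethyl end of the ester I go through the oxygen to the carbonyl at C10, step onto the thiazole ring, pass the ring nitrogen, the carbon with the isopropyl group and the ring sulfur, and land on C15, where C15-C12 carries the cyanophenyl ring.

Each shows a biaryl-type turn through the plane. What is alike at the moving part: a benzene ring on one side of the axis, with a substituent on a flank and a hydrogen on the opposite flank, and a heteroaromatic ring on the other side, with a carbonyl group on a flank. What differs: the pyridone offers a substituted carbon on both flanks, whereas the thiazole has a ring sulfur as a flank. A neural network potential named OrbMol v2 produced both geometries and energies. Each drawing is the same at start and end, and the whole event is the benzene ring swinging past the heterocycle to the other side.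

Compound P first. Of the four atoms beside the axis of compound P, C2 bears a cyano group, C1 bears an acyl carbon, C6 bears a bromine and C3 bears a hydrogen. In the flat form of compound P C2 lines up with C3, and C1 with C6. In the form it leaves the twist of one ring against the other of compound P is about 80°, at the transition state 16°, in the form it reaches about 70°. A turn about C1-C8 of compound P comes with the motion. Where C2 of compound P passes C3, the nearest approach is C4···H3 at 2.11 Å. Note to self: list the flanking atoms, pair them across the axis, and only then read the energies. Numbers mean gas-phase electronic energy, counted from the starting minimum. I read off a climb of 37.9 kcal/mol to the saddle point for compound P. A single starting conformer stands behind each barrier. Counted from the start, the final form of compound P is 1.2 kcal/mol higher. The potential aims to copy ωB97M-V with def2-TZVPD.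

On to the thiazole side, with the same order of reading. Of the four atoms beside the axis of compound Q, C13 bears a cyano group, C11 bears a hydrogen, C17 bears an acyl carbon and S14 is bare. At the transition state C17 of compound Q faces C11 and S14 faces C13. The twist about C15-C12 of compound Q moves from about 75° through 1° in the transition structure to about 70°. A turn about C10-C17 of compound Q comes with the motion. Where C17 of compound Q passes C11, the nearest approach is C10···H11 at 2.23 Å. The energy profile here gives a climb of 6.5 kcal/mol to the saddle point for compound Q. The end of compound Q lies at 0.6 kcal/mol against the start, which counts as level. Each molecule has a single located transition state here, and more may exist. Now lay both climbs side by side. Compound P has the higher barrier, 31.4 kcal/mol above that of compound Q. Go back to the drawings once both numbers are down: the rings, the groups and the far ends all change between them. These are different molecules, so a gap in barrier need not come from the axis alone.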